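The reactant `C/[N:7]=[N:1]/[N:6](C)[CH2:3]O` is a chain of three nitrogen atoms. N7 carries a methyl group and is drawn with a double bond to N1; N1 is singly bonded to N6; and N6 carries a methyl group and the hydroxymethyl carbon C3. In the product `C/[N:7]=[N+:1](/[N-:6]C)[CH2:3]O` the same chain is intact, but C3 with its hydroxyl group now stands on the middle nitrogen. N1 is drawn with a positive formal charge and N6 with a negative one. Read from the two drawings, the step is a shift of the hydroxymethyl group between neighbouring nitrogen atoms: C3-N1 forms and C3-N6 breaks. Nothing leaves the molecule and nothing joins it.

How can the saddle point of such a shift be estimated before it is located? One route is to borrow from related reactions, and it must then be clear what relates them.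

The class is defined by the bonds that form, break and change their bond order (C3-N1 forms, C3-N6 breaks, and N1-N7 changes its bond order), by one reactant molecule and by the RGD1 data set, computed anew at B3LYP-D3(BJ)/def2-SVP; nothing else is shared by rule. The numbers of the class are counted over 38 of the reactions of this class from the RGD1 data set that we have computed anew, each with a path of our own that joins its two ends.

The geometry comes ahead of the energies. What separations between the migrating carbon and its two nitrogen partners does this collection show? For the breaking bond the transition states show a median C3-N6 length of 1.75 Å at the transition states of the class, with a 10th-percentile C3-N6 length of 1.58 Å. For the forming bond the upper end of the spread is a 90th-percentile C3-N1 length of 2.02 Å. Carried over to the present molecule, the class card's estimate of 1.72 Å for C3-N1 at the transition state, made without this reaction, came out 0.33 Å too short. For the bond to the departing nitrogen, the class card's estimate of 1.74 Å for C3-N6 at the transition state, made without this reaction, came out 0.44 Å too short. The optimised saddle point itself has lengths of 2.05 Å for C3-N1 and 2.18 Å for C3-N6 at the transition state. Which of the two bond changes has gone further there? To speak of progress a convention is needed: bond orders are Wiberg bond orders in the IAO basis, at B3LYP-D3(BJ)/def2-SVP. On that footing, C3-N6 is further along than C3-N1 at the transition state, and along the path the transition state is central.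

How high does the migrating group have to climb? For what comes next, the level is ωB97M-V/def2-TZVP//B3LYP-D3(BJ)/def2-SVP in the gas phase and the energies are given in electronic energy, unless something else is named; a barrier is counted from the minimum at the reactant end of the path. The anchor taken from the related reactions is a median barrier of the class of 57.8 kcal/mol in electronic energy above the minimum at the reactant end of the path. The upper part of the distribution is marked by a 90th-percentile barrier of the class of 72.7 kcal/mol. For the reaction at hand, the class card's estimate of 57.2 kcal/mol for the barrier in electronic energy above the minimum at the reactant end of the path at ωB97M-V/def2-TZVP//B3LYP-D3(BJ)/def2-SVP in the gas phase, made without this reaction, came out 15.9 kcal/mol too low. How reliable is a prediction of this sort across the collection? The test that removes one entry at a time yields a mean absolute error of 16.0 kcal/mol for the card's own estimate of the barrier in electronic energy (the median of the other members), each member left out in turn, and for 11% of the members the left-out estimate lies within two kcal/mol of the calculated barrier. What the estimate stands in for is a calculation on the molecule itself. The charge-separated product is reached with a reaction energy of 26.4 kcal/mol in electronic energy between the minima at the two ends of the path at ωB97M-V/def2-TZVP//B3LYP-D3(BJ)/def2-SVP in the gas phase. The path through the located saddle point has a barrier of 73.1 kcal/mol in electronic energy above the minimum at the reactant end of the path at ωB97M-V/def2-TZVP//B3LYP-D3(BJ)/def2-SVP in the gas phase.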